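Exam question: for the step `COC(=O)[N-:1][N+:4](C)=[CH2:7].Cl[C:8]#[CH:6]>>COC(=O)[N:1]1[N:4](C)[CH2:7][C:8](Cl)=[CH:6]1`, how far along its path does the saddle point lie, and where does that place the step among the steps of its class?

Two bonds have to be made, C7-C8 and N1-C6. Two further bonds stay in place at a reduced order: C7-N4 drops to a single bond, and C8-C6 drops from a triple to a double bond. As drawn, from left to right, this step is a 1,3-dipolar cycloaddition of an azomethine imine to an alkyne.

The azomethine imine `[CH2:7]=[N+:4](C)[N-:1]C(=O)OC` brings a chain of three atoms: N1, N4 and C7. N1 carries the negative formal charge and, besides its link to N4, one substituent, the methoxycarbonyl group. N4 carries the positive formal charge and a methyl group, and it is joined to N1 by a single bond and to C7 by a double bond. C7 is a methylene end, with two hydrogens as its only substituents.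

The alkyne `[CH:6]#[C:8]Cl` brings two atoms, C8 and C6. C8 carries the chlorine atom and C6 carries one hydrogen. The new bonds pair the ends of the chain with the ends of the alkyne: the methylene end C7 meets the chlorine-bearing C8, and N1, with its methoxycarbonyl group, meets the hydrogen-bearing C6. The middle atom of the chain, N4, takes no new bond and keeps its methyl group.

The product `COC(=O)[N:1]1[CH:6]=[C:8](Cl)[CH2:7][N:4]1C` has a five-membered ring made of N1, N4, C7, C8 and C6. The nitrogen-nitrogen bond stays in place within it. N1 now holds the methoxycarbonyl group and is bonded to N4 and C6. N4 holds the methyl group and is bonded to N1 and C7. C7 is a methylene group standing between N4 and C8. The remaining double bond of the ring, C8-C6, has the chlorine atom at C8 and the hydrogen at C6, and C6 stands directly on N1. Both nitrogens are free of formal charge as drawn.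

Counted from the complex of the two partners, the energies are electronic, at B3LYP-D3(BJ)/def2-SVP in the gas phase; how far a bond has come is measured by the share made of its change in Wiberg bond order from end to end of the path. 11.1 kcal/mol is the barrier, -63.5 kcal/mol the reaction energy. At the saddle point C7-C8 measures 2.23 Å (bond order 0.30) and N1-C6 measures 2.37 Å (bond order 0.22). On the mean the two forming bonds have come 25% of their way at the saddle point; the 57 steps of its class computed alike show a median of 24%, eight of ten between 23% and 26%: this step lies at the upper edge of that span, within a point of its end. Of these steps the half with a reaction energy of -58.7 kcal/mol or under has its saddle points at a median of 24%, the other half at 25%: within a point of each other: in this class the two halves do not part; this step is of the more downhill half. Three classes computed alike, in the order of their median reaction energies, each with that median and with the median of how far the bonds have come at its saddle points: this step's class, 57 steps: -58.7 kcal/mol, 24%; a transfer of two hydrogens from an amine borane to a carbonyl group, 97 steps: -15.3 kcal/mol, 38%; a 1,3-dipolar cycloaddition of nitrous oxide to an alkene, 71 steps: +0.9 kcal/mol, 42%. A next step of this step's class has 2 points to allow for around the class's median: eight of ten or more of its steps keep within that. At the more reliable ωB97M-V/def2-TZVP the median reaction energy for the 1,3-dipolar cycloaddition of nitrous oxide to an alkene would be about -5 kcal/mol in place of +0.9 kcal/mol, so over half of the steps counted for it are downhill, not uphill.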